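Question: which bonds change when the ester below reacts, and what barrier does the step carry?

The reactant `C[C:8](=[O:5])[O:1][CH2:9][CH2:4]c1ccc(C#N)cc1` is an acetate ester whose alkyl part is a cyano-substituted phenylethyl group. The carbonyl carbon C8 bears a methyl group, the carbonyl oxygen O5 and the ester oxygen O1. O1 is bonded to the methylene carbon C9, and C9 is bonded to the benzylic carbon C4. C4 bears the hydrogen H4, a second hydrogen and the phenyl ring, and the cyano group stands on the ring carbon para to C4. The step as drawn is `C[C:8](=[O:5])[O:1][CH2:9][CH2:4]c1ccc(C#N)cc1>>C[C:8]([OH:5])=[O:1].N#Cc1ccc([CH:4]=[CH2:9])cc1`. As drawn, from left to right, this step is an ester pyrolysis (syn elimination of an acid from a carboxylic or carbonic ester).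

One molecule gives two here, an acid and an alkene. The reacting atoms are H4, O5, C8, O1, C9 and C4, and at the saddle point they form a ring of six atoms. The C4-H4 bond breaks and the H4-O5 bond forms, so the hydrogen passes from carbon to oxygen. The C9-O1 bond breaks, which parts the acetate unit from the phenylethyl chain. C4-C9 rises to a double bond, and this new bond makes the vinyl group of the styrene `[CH2:9]=[CH:4]c1ccc(C#N)cc1`: C4 now bears one hydrogen and the ring, and C9 is a methylene end. O1-C8 rises to a double bond and C8-O5 drops to a single bond, which gives acetic acid, `C[C:8](=[O:1])[OH:5]`, with O5 as its hydroxyl oxygen and O1 as its carbonyl oxygen. The methyl group, the phenyl ring and the cyano group take part in none of these bond changes.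

Geometries from B3LYP-D3(BJ)/def2-SVP; on them electronic energies in the gas phase, barriers from the reactant at its lowest located minimum. 0.0 kcal/mol: by so much this step's barrier moves from B3LYP-D3(BJ)/def2-SVP, 43.8 kcal/mol, to B3LYP-D3(BJ)/def2-TZVP, 43.8 kcal/mol. The 151 steps of its class computed alike show -1.1 kcal/mol in the median for that change, eight of ten between -1.7 kcal/mol and 0.0 kcal/mol: this step lies at the upper edge of that span. The barrier at B3LYP-D3(BJ)/def2-SVP with the class's median added came within 1.1 kcal/mol of the barrier at B3LYP-D3(BJ)/def2-TZVP in eight of ten or more of these steps: allow for as much on a next step of the class. For this step too the sum came within the allowance: 42.7 kcal/mol, 1.1 kcal/mol from its barrier at B3LYP-D3(BJ)/def2-TZVP; with nothing added the two barriers lie 0.0 kcal/mol apart; this step is one of the 151 steps counted.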